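The rings of compound P, `CCC(=O)N1CCC[C@@H](n2c3nc(Nc4ccc(N5CCN(C)CC5)c(C)c4)ncc3[c:3](C)[c:6](-[c:2]3[c:4]([Br:8])ccc[cH:7]3)[c:1]2=[O:5])C1`, are joined by a single bond: a six-membered ring holding a carbonyl group, fused to a pyrimidine ring, carries at C6 a bromobenzene ring attached through C2. In compound Q, `CCS(=O)(=O)CC[C@]12CC[C@](c3n[n:12][c:9](-[c:15]4[c:13]([Br:10])ccc[cH:14]4)[n:11]3[CH3:16])(CC1)CC2`, a five-membered triazole ring carries at C9 a bromobenzene ring attached through C15, and its other ring carbon bears a bridged bicyclic hydrocarbon cage.

Each shows the passage of two joined aromatic rings through one plane. The benzene ring is alike in both drawings, with its bromine on a carbon beside the bond that turns. The partner ring differs: six-membered with carbon atoms flanking the axis in the first case, five-membered with nitrogen atoms flanking it in the second. Both geometries and energies stem from a neural network potential, OrbMol v2.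

The piperidine ring on the ring nitrogen and the arylamino group on the pyrimidine ring lie several bonds from C2-C6. Of the four atoms beside the axis of compound P, C3 bears a methyl group, C1 bears a carbonyl oxygen, C4 bears a bromine and C7 bears a hydrogen. Going through the plane brings C4 of compound P past C1 and C7 past C3. Where C4 of compound P passes C1, the nearest approach is Br8···O5 at 2.82 Å. In the starting form the angle between the two ring planes of compound P is about 85°, at the top of the barrier 10°, in the final form about 90°.

The ethylsulfonyl chain on the cage lies at the far end of the molecule from C15-C9. Around C15-C9 of compound Q, N11 bears a methyl group, N12 is bare, C13 bears a bromine and C14 bears a hydrogen. At the top of the barrier C13 of compound Q faces N12 and C14 faces N11. The dihedral angle C13-C15-C9-N11 of compound Q measures 180° at the top of the barrier. On the edge where C13 of compound Q faces N12, the closest contact at the top of the barrier is Br10···N12 at 2.95 Å. Where C14 of compound Q passes N11, H14···H16 closes to 2.01 Å at the top of the barrier. The twist about C15-C9 of compound Q goes from about 70° in the starting form to 0° at the top of the barrier and to about 65° in the final form. In the starting form C15-C9 of compound Q is 1.47 Å, at the top of the barrier 1.48 Å, in the final form 1.47 Å. The angle C15-C9-N12 of compound Q moves from 125° through 123° at the top of the barrier to 125°.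

Gas-phase electronic energy is meant, counted from the first minimum. The computation shows a barrier of 30.0 kcal/mol for compound P and an 11.9 kcal/mol barrier for compound Q. A single starting conformer stands behind each barrier. The two ends of each path carry the same drawing. The end minus the start of compound P is 0.1 kcal/mol, too little to call one the lower. The end of compound Q lies at 0.3 kcal/mol against the start, which counts as level.

From compound Q to compound P the barrier goes up by 18.1 kcal/mol. The partner ring at the axis changes between the two cases, and with it the atoms that the bromine edge must pass. These are different molecules, so a gap in barrier need not come from the axis alone. The two frameworks share the bromobenzene ring and part company beyond it. The potential imitates ωB97M-V in def2-TZVPD. Every figure here comes from that single route, applied to these two drawings. Each molecule has a single located saddle point here, and more may exist.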